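`CO[C+]([CH:6]=[CH2:3])/[CH:1]=[CH:2]/F`

The bond we have to make is C3-C2, and the reaction as drawn is `CO[C+]([CH:6]=[CH2:3])/[CH:1]=[CH:2]/F>>COC1=[CH:1][C@H:2](F)[CH2:3][CH+:6]1`. No connection between two atoms is lost in the drawing, so let us go through the two sides at the board, atom by atom. On the left, the unlabelled central carbon carries the methoxy group and the formal positive charge, and two arms leave it. One arm is C6, double-bonded to the methylene end C3. The other arm is C1, double-bonded to C2, and C2 bears the fluorine. The chain from C2 through C1, the central carbon and C6 to C3 has five carbons, and the new bond joins its two ends. On the right, C3 and C2 are joined. C3-C6 drops to a single bond. C1-C2 drops to a single bond. The central carbon now has a double bond to C1, and the formal positive charge stands on C6. C2 has become a stereocentre, carrying hydrogen, fluorine, C1 and C3. The right-hand structure is a five-membered carbocycle with the methoxy group on it.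

The step drawn here, read from left to right, is a 4 pi electrocyclic ring closure of a pentadienyl cation.

With both sides read, we set our conventions on the board. Energies are given in electronic energy at B3LYP-D3(BJ)/def2-SVP in the gas phase, unless something else is named, and a barrier is counted from the minimum at the reactant end of the path. Bond orders are Wiberg bond orders in the IAO basis. The path runs in one stage.

Now we walk along the path from the reactant end, with our eyes on the gap between C3 and C2. At 5% of the stretch of the path in which the bonds change the electronic energy at B3LYP-D3(BJ)/def2-SVP in the gas phase is 9.0 kcal/mol above the minimum at the reactant end of the path, with C3-C2 at 2.61 Å (bond order 0.08).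

Our next questions concern the saddle point. Where does the transition state lie? The transition state comes at 63% of the stretch of the path in which the bonds change. How far has the bond change come there? Judged by how far the bond change has come at the transition state, 49% (under 40% early, over 60% late), the transition state is central; the per cent of the stretch says where it lies on the way, which is another measure. And how high is that point? The calculation finds a 21.3 kcal/mol barrier in electronic energy above the minimum at the reactant end of the path at B3LYP-D3(BJ)/def2-SVP in the gas phase. Beside it stands a 19.9 kcal/mol barrier in electronic energy above the minimum at the reactant end of the path at ωB97M-V/def2-TZVP//B3LYP-D3(BJ)/def2-SVP in the gas phase. At what place on the stretch does C3-C2 reach the middle of its change? C3-C2 reaches half of its change at 64% of the stretch of the path in which the bonds change.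

We read the atoms C3 and C2 at the saddle point itself: at 63% of the stretch of the path in which the bonds change the electronic energy at B3LYP-D3(BJ)/def2-SVP in the gas phase is 21.3 kcal/mol above the minimum at the reactant end of the path, with C3-C2 at 2.00 Å (bond order 0.47). The point at 63% of that stretch is not the path's end: its energy stands 11.1 kcal/mol above the minimum at the product end of the path. The step as a whole comes out with a 10.2 kcal/mol reaction energy in electronic energy between the minima at the two ends of the path at B3LYP-D3(BJ)/def2-SVP in the gas phase.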